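The forecaster saw the drawn structures, the bonds that change, the level and the medium. It saw no energy, no length and no charge. I start where it started, with the step itself: `COCc1cccc[c:4]1-[c:3]1[n:8][o:2][c:5](=O)[o:1]1>>COCc1cccc[c:4]1[N:8]=[C:3]=[O:1].O=[C:5]=[O:2]`. The step drawn here, read from left to right, is a loss of carbon dioxide from a dioxazolone to an isocyanate (the Lossen type).

I read the drawing atom by atom. The reactant holds a five-membered ring. C3 carries the aryl group through C4. A methoxymethyl group stands on the aryl carbon next to C4. C3 is bonded to N8 and O1. C5 is bonded to O1 and O2, and it carries a carbonyl oxygen. N8 is bonded to O2.

Now I count the changes. C4-N8 forms. C4-C3, N8-O2 and C5-O1 break. C3-O1 rises to a double bond, and O2-C5 rises to a double bond. One molecule goes in. Two come out: carbon dioxide, and an isocyanate with the aryl group on N8.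

I follow the forecaster's reasoning from here. The forecaster reasoned that the nitrogen-oxygen bond would be the weak point of the ring. It expected C4 to migrate from C3 onto N8 as that bond ruptured. It thought the stretching of N8-O2 should govern the transition state. The forecaster pictured C4 roughly midway between C3 and N8, with the new bond only partly made. It expected the loss of carbon dioxide to lag somewhat behind the migration. C5-O1 would then be stretched but not broken. The forecaster reasoned that breaking a nitrogen-oxygen bond in a ring with no catalyst should cost a good deal, even with help from the aryl group. It concluded that the geometry should be central overall, with an advanced N8-O2 rupture set against an incomplete migration and a modestly stretched C5-O1.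

Now I go to the calculation, and I ask about the height. What follows is enthalpy at ωB97M-V/def2-TZVP on geometries from B3LYP-D3(BJ)/def2-SVP in the gas phase wherever nothing else is named, with each barrier counted from the reactant at its lowest located minimum. The step as drawn has a -41.4 kcal/mol reaction energy in enthalpy between the separate, relaxed molecules of the two sides at ωB97M-V/def2-TZVP//B3LYP-D3(BJ)/def2-SVP in the gas phase. With the saddle point and the minima on both sides kept as optimised at B3LYP-D3(BJ)/def2-SVP, the barrier in enthalpy above the reactant at its lowest located minimum in the gas phase comes to 39.0 kcal/mol at B3LYP-D3(BJ)/def2-SVP, 37.7 kcal/mol at B3LYP-D3(BJ)/6-31G(d), 44.2 kcal/mol at PBE0-D3(BJ)/def2-TZVP, 40.4 kcal/mol at ωB97X-D/6-311+G(d,p) and 41.8 kcal/mol at ωB97M-V/def2-TZVP. The blind forecast of 34.0 kcal/mol for the barrier in enthalpy above the reactant at its lowest located minimum at ωB97M-V/def2-TZVP//B3LYP-D3(BJ)/def2-SVP in the gas phase was 7.8 kcal/mol too low.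

I go to the saddle point. It carries a single imaginary frequency of 462i cm-1. I look at the forming bond. The calculation sets C4-N8 at 1.39 Å at the product end of the path beside C4-N8 at 2.12 Å at the transition state. The forecast of 2.05 Å for C4-N8 was 0.07 Å too short, which counts as a hit.

I turn to C5-O1. The path goes from C5-O1 at 1.38 Å at the reactant end of the path to C5-O1 at 2.03 Å at the transition state. The forecast of 1.55 Å for C5-O1 was 0.48 Å too short.

The other two breaking bonds begin with N8-O2 at 1.41 Å at the reactant end of the path and C4-C3 at 1.46 Å. Then come N8-O2 at 1.97 Å at the transition state and C4-C3 at 1.53 Å. C4 thus sits closer to C3 than in the forecaster's picture, which had it roughly midway between C3 and N8.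

One more measure remains. Charges are IAO charges and bond orders are Wiberg bond orders in the IAO basis, at B3LYP-D3(BJ)/def2-SVP. The optimised structure has a bond order of 0.20 for C4-N8 at the transition state and a bond order of 0.83 for C4-C3. Its two ring bonds show a bond order of 0.33 for N8-O2 and a bond order of 0.25 for C5-O1.

I put these on a common scale. C4-N8 stands at 18% of its change in bond order, and C4-C3 stands at 23% of its change in bond order. N8-O2 stands at 67% of its change in bond order, and C5-O1 stands at 75% of its change in bond order. The forecast that the loss of carbon dioxide would lag behind the migration does not hold: the loss runs ahead. On average the four forming and breaking bonds stand at 46% of their change in bond order. I note a synchronicity of 0.63 at the transition state. The path runs in one stage. The blind forecast that the transition state would be central holds: the saddle point is central.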